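Look at the two molecules as drawn before you think about any energy. The dipole is `Fc1ccccc1[C:3]#[N+:6][O-:4]`: C3 carries the ring with the fluorine next door, N6 bears the positive formal charge and O4 the negative one. Its partner is `COC(=O)[C:8]#[C:1]C(F)(F)F`, where C8 bears the methyl ester group and C1 the trifluoromethyl group. What has to happen? C3-C8 forms and O4-C1 forms, and the reacting atoms make a ring of five atoms at the transition state. The product is `COC(=O)c1c(-c2ccccc2F)noc1C(F)(F)F`.

How high would you put the saddle point from the drawings alone? A forecaster reasoned that both groups on the triple bond pull electron density and should make it a good partner for the carbon end of the dipole, but probably picked the wrong end, since the nucleophilic end of a nitrile oxide is the oxygen. It reasoned that the loaded ends of the triple bond and the aryl group on the dipole carbon would push the other way. For the reaction energy the forecaster argued that two pi bonds would be traded for two sigma bonds, and that the new heterocycle would add to the release.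

Now the convention: energies are given in electronic energy at ωB97M-V/def2-TZVP//B3LYP-D3(BJ)/def2-SVP in the gas phase, unless something else is named, and a barrier is counted from the separated molecules. For this saddle point the calculation finds a barrier in electronic energy above the separated molecules at ωB97M-V/def2-TZVP//B3LYP-D3(BJ)/def2-SVP in the gas phase that comes to 7.0 kcal/mol. On that height, the blind forecast of 12.0 kcal/mol for the barrier in electronic energy above the separated molecules at ωB97M-V/def2-TZVP//B3LYP-D3(BJ)/def2-SVP in the gas phase was 5.0 kcal/mol too high. The other side of the path shows a -89.0 kcal/mol reaction energy in electronic energy between the separate, relaxed molecules of the two sides at ωB97M-V/def2-TZVP//B3LYP-D3(BJ)/def2-SVP in the gas phase. The blind forecast of -70.0 kcal/mol for the reaction energy in electronic energy between the separate, relaxed molecules of the two sides at ωB97M-V/def2-TZVP//B3LYP-D3(BJ)/def2-SVP in the gas phase was 19.0 kcal/mol too high.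

From where else can you count? The two partners form a complex, and from there you get a barrier in electronic energy above the complex of the two partners at ωB97M-V/def2-TZVP//B3LYP-D3(BJ)/def2-SVP in the gas phase that comes to 13.9 kcal/mol. At the level of the geometry itself, counted from the complex of the two partners the barrier in electronic energy at B3LYP-D3(BJ)/def2-SVP in the gas phase is 9.1 kcal/mol higher than counted from the separated molecules. Keep basis-set superposition in mind: with a double-zeta basis, partners that sit close use each other's basis functions, so the complex and the saddle point both come out a few kcal/mol too low relative to the separated molecules.

What do other levels make of the same geometries? You can set them side by side: with the saddle point and the minima on both sides kept as optimised at B3LYP-D3(BJ)/def2-SVP, the barrier in electronic energy above the separated molecules in the gas phase comes to 3.8 kcal/mol at B3LYP-D3(BJ)/def2-SVP, 8.0 kcal/mol at M06-2X/6-311+G(d,p), 10.7 kcal/mol at M06-2X/def2-TZVP and 7.0 kcal/mol at ωB97M-V/def2-TZVP. Against the geometry's own level, in electronic energy in the gas phase, the change from B3LYP-D3(BJ)/def2-SVP to M06-2X/6-311+G(d,p)//B3LYP-D3(BJ)/def2-SVP raises the barrier, counted from the separated molecules, by 4.2 kcal/mol. With the other basis, in electronic energy in the gas phase, the change from B3LYP-D3(BJ)/def2-SVP to M06-2X/def2-TZVP//B3LYP-D3(BJ)/def2-SVP raises the barrier, counted from the separated molecules, by 6.9 kcal/mol.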